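`[H]/[N:5]=[C:8](\C)N.N[N:9](N)[CH3:6]`

A methyl group and an amino group sit on C8, a methyl group and two amino groups sit on N9, and one hydrogen sits on N5: a synthetic chemist can read all of that straight off the reaction as drawn, `[H]/[N:5]=[C:8](\C)N.N[N:9](N)[CH3:6]>>C[C@@:8](N)([NH:5][CH3:6])[N:9](N)N`. A class means here the same pattern of bonds that form, break or change their order, between the same elements; its members are steps of two public data sets, computed anew.

Take the two molecules in turn. `[H]/[N:5]=[C:8](\C)N` is acetamidine: C8 is its central carbon, with a double bond to N5 and single bonds to its methyl group and its amino group. `[CH3:6][N:9](N)N` is a chain of three nitrogens, and N9 is the middle one. Each end of the chain is a plain amino group, and the methyl carbon C6 is the third substituent on N9, which carries no hydrogen of its own. The amino groups and the methyl group on C8 stay as drawn throughout.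

Two bonds form and one breaks, and a fourth bond changes its order, all among the atoms C8, N5, C6 and N9. The bond C6-N9 breaks, and the methyl group leaves the nitrogen chain. The new bond C6-N5 forms, which puts that methyl group on the nitrogen of the double bond. The new bond N9-C8 forms, which joins the nitrogen chain to the central carbon. C8-N5 drops to a single bond. At the saddle point these reacting atoms form a ring of four atoms.

In the product, C8 bears four single bonds and is a stereocentre as drawn, N5 bears a hydrogen and the methyl group, and N9 bears C8 and its two amino groups.

Electronic energies in the gas phase, barriers from the separated molecules; both levels on geometries from B3LYP-D3(BJ)/def2-SVP. The barrier of this step: 81.2 kcal/mol at M06-2X/def2-TZVP; 80.2 kcal/mol at ωB97M-V/def2-TZVP; the move, -1.0 kcal/mol. The class's own record, 106 steps computed alike: a median move of -0.8 kcal/mol, eight of ten from -1.7 kcal/mol to 0.0 kcal/mol: this step lies inside that span. For a next step of this class computed alike: add the class's median to the barrier at M06-2X/def2-TZVP and allow for 0.9 kcal/mol: in eight of ten or more of these steps the sum lay that near the barrier at ωB97M-V/def2-TZVP. On this step itself 81.2 kcal/mol with the median added gives 80.4 kcal/mol, 0.2 kcal/mol from the 80.2 kcal/mol at ωB97M-V/def2-TZVP: within that allowance; without the median added the miss is 1.0 kcal/mol; this step is one of the 106 steps counted.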